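The forecaster thought first about which atoms of the drawing would have to meet. The drawing is `FC(F)(F)c1cn[c:4]([N:7]=[N+:9]=[N-:2])[n:6]c1>>FC(F)(F)c1cn[c:4]2[n:7][n:9][n:2][n:6]2c1`. The step drawn here, read from left to right, is an azide-tetrazole ring closure.

Read off the structures, the chain N7, N9, N2 hangs on C4, and N6 is the ring nitrogen bonded to C4. In the product, N2 is bonded to N6. N6-N2 is the new bond. The six-membered ring stays, and a five-membered ring now stands fused to it. The trifluoromethyl group keeps its place on the ring carbon.

What would the climb cost? The forecaster reasoned that N6 should be a weak nucleophile in a ring that is poor in electrons. It argued that the trifluoromethyl group should draw away further density. The forecaster thought that this weakness would push the barrier up. It expected a second cost from the azide, which would have to bend strongly from its linear shape. The forecaster concluded that the new bond would not form easily.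

What should the saddle point look like? The forecaster pictured the forming bond as still long there, with the azide already strongly bent. It guessed that the two ends of the path would lie close in energy. It concluded that the transition state would be central, neither early nor late.

How high is the barrier, then? The level is ωB97M-V/def2-TZVP//B3LYP-D3(BJ)/def2-SVP in the gas phase and the energies are given in electronic energy with zero-point energy, unless something else is named; a barrier is counted from the minimum at the reactant end of the path. The path has a single stage, and the saddle point on it has a single imaginary frequency of 310i cm-1. The calculation gives a barrier of 23.8 kcal/mol in electronic energy with zero-point energy above the minimum at the reactant end of the path at ωB97M-V/def2-TZVP//B3LYP-D3(BJ)/def2-SVP in the gas phase. The blind forecast of 24.0 kcal/mol for the barrier in electronic energy with zero-point energy above the minimum at the reactant end of the path at ωB97M-V/def2-TZVP//B3LYP-D3(BJ)/def2-SVP in the gas phase was 0.2 kcal/mol too high, which counts as a hit.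

And the two ends of the path? The computed step comes with a reaction energy of 3.3 kcal/mol in electronic energy with zero-point energy between the minima at the two ends of the path at ωB97M-V/def2-TZVP//B3LYP-D3(BJ)/def2-SVP in the gas phase.

How long is the new bond at the saddle point? The optimised structure has N6-N2 at 1.93 Å at the transition state. The forecast of 2.00 Å for N6-N2 was 0.07 Å too long, which counts as a hit. The other end of the path has N6-N2 at 1.35 Å at the product end of the path.

What happens to the charge on the two atoms that meet? Bond orders are Wiberg bond orders in the IAO basis and charges are IAO charges, at B3LYP-D3(BJ)/def2-SVP. The ring nitrogen carries a charge of -0.33 e on N6 at the reactant end of the path and a charge of -0.19 e on N6 at the transition state. The azide end carries a charge of -0.10 e on N2 at the reactant end of the path and a charge of -0.04 e on N2 at the transition state.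

How far have the bonds come? The saddle point has an N6-N2 bond order of 0.48, along with a C4-N7 bond order of 1.24 and an N9-N2 bond order of 2.09. N6-N2 stands at 40% of its change in bond order.

Where on the path, then, does the saddle point stand? The blind forecast that the transition state would be central does not hold: the saddle point is early.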